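`COC(=O)[C:2](C#N)=[N+:9]=[N-:1].NC(=O)[CH:4]=[CH2:7]`

How high is the barrier when this diazo ester meets acrylamide, and which bonds change on the way there?

Five atoms make up the ring at the saddle point, C2, N9, N1, C4 and C7, and the reaction as drawn carries those labels: `COC(=O)[C:2](C#N)=[N+:9]=[N-:1].NC(=O)[CH:4]=[CH2:7]>>COC(=O)[C@@:2]1(C#N)[N:9]=[N:1][C@@H:4](C(N)=O)[CH2:7]1`. The step drawn here, read from left to right, is a 1,3-dipolar cycloaddition of a diazo compound to an alkene.

Let us take the two molecules one at a time. The diazo compound `COC(=O)[C:2](C#N)=[N+:9]=[N-:1]` has C2 as its diazo carbon. C2 bears a methyl ester group and a cyano group, and it has no hydrogen. It is double-bonded to N9, the inner nitrogen, which carries the formal positive charge. N9 is in turn double-bonded to N1, the end nitrogen, which carries the formal negative charge. The alkene `[CH2:7]=[CH:4]C(N)=O` is acrylamide. Its double bond joins C4 and C7. C4 bears the primary amide group and one hydrogen, and C7 is the methylene end, with two hydrogens.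

Now to the changes. Two bonds form, each linking an end of the diazo chain to an end of the alkene. C2-C7 is a new bond between the diazo carbon and the methylene end. N1-C4 is a new bond between the end nitrogen and the carbon that bears the amide group. C2-N9 drops to a single bond, and C7-C4 drops to a single bond. N9-N1 is drawn as a double bond on both sides of the arrow. No bond between these atoms breaks.

What is new in the product `COC(=O)[C@:2]1(C#N)[CH2:7][C@H:4](C(N)=O)[N:1]=[N:9]1` is a five-membered ring with two adjacent nitrogens, free of formal charges. C2 now bears the ester and cyano groups beside its two ring bonds, and C4 bears the amide group and one hydrogen beside its two ring bonds.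

Counted from the separated molecules; in this class two molecules meet at the saddle point; all at B3LYP-D3(BJ)/def2-SVP in the gas phase, the geometries and harmonic frequencies too. Vibrations keep half a quantum each even at absolute zero: the zero-point energy; its change on the way to the saddle point goes into the barrier. The barrier goes from 9.9 kcal/mol in electronic energy to 11.2 kcal/mol with zero-point energy: by +1.3 kcal/mol. 641 reactions of the class are counted: their median correction is +1.6 kcal/mol, and four of five run from +1.2 kcal/mol to +2.0 kcal/mol. What to try on a further reaction of the class: add 1.6 kcal/mol, allow a margin of 0.4 kcal/mol; at least four cases in five stayed inside that. 9.9 kcal/mol plus 1.6 kcal/mol makes 11.5 kcal/mol; computed: 11.2 kcal/mol; the gap, 0.3 kcal/mol, lies inside the margin.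

How often such an estimate holds was counted on some computed cases of the class; for further cases it may hold less often.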